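Here is your molecule, and you will read it from one end to the other: `[cH:2]1[c:5]([c:8]2[CH2:1]CCN(c3cc(C(F)(F)F)c(C#N)cc3)c2cc1)-[c:10]1[cH:9]cn[n:7]1[CH3:4]`. Begin at the cyano group. It sits on a benzene ring, and the ring carbon beside it carries a trifluoromethyl group. Go to the far side of that ring, opposite the cyano group, and you meet a nitrogen. This nitrogen belongs to a six-membered ring, and from it a chain of three methylene groups runs to C8 on a second benzene ring. Walk around that second ring and you arrive at C5, which is bonded to C10 of a five-membered ring holding a pair of bonded nitrogens. Nothing is made or broken in this step, and the start and the end carry the same drawing. All the action lies in a turn about C10-C5.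

The motion is the passage of two linked aromatic rings through one plane. Who stands around that bond? Around C10-C5, C8 belongs to a fused ring, C2 bears a hydrogen, N7 bears a methyl group and C9 bears a hydrogen. Now find the named hydrogens you will need: H4 is on the methyl group of N7, and H1 is on the methylene carbon bonded to C8. A neural network potential named OrbMol v2 gave the structures and energies. Your drawing leaves several things open, and you can take them in turn.

Which atoms meet as the rings go through? In the flat form N7 lines up with C2, and C9 with C8. A second flat form, N7 beside C8, was left out. How far do the rings swing? The angle between the two ring planes moves from about 75° through 1° at the top of the barrier to about 70°. The dihedral angle N7-C10-C5-C8 measures 178° at the top of the barrier. Does the framework around the bond give way? In the starting form C10-C5 is 1.48 Å, at the top of the barrier 1.49 Å, in the final form 1.48 Å. The angle N7-C10-C5 is 123° in the starting form, 125° at the top of the barrier and 123° in the final form. The potential imitates ωB97M-V/def2-TZVPD. What do the hydrogens do on each edge? Where N7 passes C2, the nearest approach is H4···H2 at 1.98 Å. On the edge where C9 faces C8, the closest contact at the top of the barrier is H9···H1 at 1.95 Å.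

What does the crossing cost you? Energies are gas-phase electronic energy, counted from the first minimum, unless noted. You climb a 9.9 kcal/mol barrier in electronic energy, and the same crossing carries a free energy barrier of 12.4 kcal/mol at 298 K (Grimme's treatment of low modes). The barrier rests on one initial conformer. And how do the two ends compare? The end minus the start is 0.4 kcal/mol in electronic energy, too little to call one the lower. The free energy of the step at 298 K comes to -0.1 kcal/mol.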